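What can be read off the drawings before anything is computed? Both reactions start from ketene, `[CH2:9]=[C:3]=O`, in which C3 carries the oxygen and C9 carries two hydrogens. The alkyne partner is `[CH:7]#[C:2]C#N` in the cyano member and `[CH:7]#[C:2]COC` in the methoxymethyl member. In each partner C7 carries a hydrogen, and C2 carries the group that varies. Each product has a four-membered ring. The new bonds are C9-C7 and C3-C2, and the varied group therefore sits directly on an atom that gains a bond.

What should such a group do to the barrier? The forecaster reasoned that the alkyne would act as the nucleophile toward C3, the central carbon of the ketene. The cyano group was thought to deplete the alkyne and make C2 a poorer donor toward C3. The forecaster argued that this depletion would raise the barrier. The forecaster expected the methoxymethyl group to act much like an alkyl group and to donate mildly into the alkyne. The forecaster judged that the pull of its ether oxygen would be mild at that distance. The forecaster concluded that the methoxymethyl member would have the lower barrier, and it guessed a size for the gap.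

Unless something else is named, an energy here is an electronic energy at ωB97M-V/def2-TZVP on geometries from B3LYP-D3(BJ)/def2-SVP in the gas phase, and a barrier is counted from the separated molecules. The blind forecast that the methoxymethyl member would have the lower barrier holds: the barrier in electronic energy above the separated molecules at ωB97M-V/def2-TZVP//B3LYP-D3(BJ)/def2-SVP in the gas phase for the methoxymethyl member, 30.1 kcal/mol, is lower than that for the cyano member, 34.8 kcal/mol. On the size of the effect, the blind forecast of 3.0 kcal/mol for the gap by which the methoxymethyl member would lie below the other, both barriers taken in electronic energy above the separated molecules at ωB97M-V/def2-TZVP//B3LYP-D3(BJ)/def2-SVP in the gas phase, came out 1.7 kcal/mol too small, which counts as a hit.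

What does the swap on C2 do to the barrier itself? The barrier in electronic energy above the separated molecules at ωB97M-V/def2-TZVP//B3LYP-D3(BJ)/def2-SVP in the gas phase of the methoxymethyl member lies 4.7 kcal/mol below that of the cyano member.

To see into each transition state, one has to know how far each bond has come and what charge the reacting atoms carry. The bond orders are of Wiberg's kind, in the IAO basis and the charges are IAO charges, at B3LYP-D3(BJ)/def2-SVP. The group stands on C2. The bond to ask about is then C3-C2. In the calculation, the share of its change in bond order that C3-C2 has made at the transition state of the methoxymethyl member, 61%, is larger than that at the transition state of the cyano member, 31%.

And the bond at the other end of the alkyne? Here the share of its change in bond order that C9-C7 has made at the transition state of the methoxymethyl member, 29%, is smaller than that at the transition state of the cyano member, 37%. Within the one member, at the transition state of the methoxymethyl member, C3-C2 is further along than C9-C7. Placed on the path, the transition state of the cyano member is early, and the transition state of the methoxymethyl member is central.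

What charges do the two atoms of the bond to C2 carry? The charge on C3 at the transition state of the methoxymethyl member, 0.34 e, is more negative than that at the transition state of the cyano member, 0.43 e, and the charge on C2 at the transition state of the cyano member, -0.13 e, is more negative than that at the transition state of the methoxymethyl member, -0.02 e. Then the atoms at the other end: the charge on C7 at the transition state of the methoxymethyl member, -0.10 e, is more negative than that at the transition state of the cyano member, -0.06 e, while the charge on C9 at the transition state of the cyano member, -0.42 e, and that at the transition state of the methoxymethyl member, -0.42 e, are about the same.

Where does each step end? Computed from the relaxed molecules, the reaction energy in electronic energy between the separate, relaxed molecules of the two sides at ωB97M-V/def2-TZVP//B3LYP-D3(BJ)/def2-SVP in the gas phase for the cyano member, -38.9 kcal/mol, and that for the methoxymethyl member, -39.3 kcal/mol, are about the same.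

Does the progress of C3-C2 at the transition state go along with the barrier here?

In this pair the lower barrier in electronic energy above the separated molecules at ωB97M-V/def2-TZVP//B3LYP-D3(BJ)/def2-SVP in the gas phase goes with the larger share of its change in bond order that C3-C2 has made at the transition state.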